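`C1CC1[N+:7](=[CH2:2])[O-:3].N#C/[CH:8]=[CH:6]/C#N>>N#C[C@H:8]1[CH2:2][N:7](C2CC2)[O:3][C@@H:6]1C#N`

`C=CC[N+:7](=[CH2:2])[O-:3].N#C/[CH:8]=[CH:6]/C#N>>C=CC[N:7]1[CH2:2][C@H:8](C#N)[C@@H:6](C#N)[O:3]1`

As drawn, from left to right, either reaction is a 1,3-dipolar cycloaddition of a nitrone to an alkene.

The cyclopropyl member and the allyl member share the same alkene and the same nitrone core. The alkene is a two-carbon unit, C8 and C6, with one cyano group on each carbon, drawn trans. In the nitrone core, the methylene carbon C2 is double-bonded to N7, and N7 also carries O3; formally, N7 bears the plus charge and O3 the minus charge. Two bonds form in each reaction: C2-C8 and O3-C6. C2-N7 drops to a single bond, and C8-C6 drops to a single bond. No bond breaks outright as drawn, and the products carry no formal charges. The one change is the group on N7. In the cyclopropyl member it is a three-membered carbon ring, joined to N7 through one ring carbon. In the allyl member it is a three-carbon chain, joined to N7 through its methylene end, with a carbon-carbon double bond at its other end that stays intact in the drawn product. N7 takes no new partner; the group sits on it, one atom from C2 and O3, the atoms that take the new bonds. Each product is a five-membered ring of O3, N7, C2, C8 and C6, with cyano groups on C8 and C6 and the varied group on N7.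

Both levels use one set of geometries, optimised at B3LYP-D3(BJ)/def2-SVP; two barriers that lie 1.0 kcal/mol or less apart count as too close to call; every barrier below is an electronic energy in the gas phase; for either member a barrier is the height above the separated molecules.

At M06-2X/def2-TZVP the barrier is 8.2 kcal/mol for the cyclopropyl member and 5.3 kcal/mol for the allyl member; the gap is 2.9 kcal/mol, and the lower barrier is the allyl member's.

The barriers at ωB97M-V/def2-TZVP are 7.4 kcal/mol for the cyclopropyl member and 4.6 kcal/mol for the allyl member, a gap of 2.8 kcal/mol with the allyl member as the lower.

The cyclopropyl member's barrier moves by -0.8 kcal/mol from M06-2X/def2-TZVP to ωB97M-V/def2-TZVP, the allyl member's by -0.7 kcal/mol; with its sign, as the allyl member's barrier less the cyclopropyl member's, the gap reads -2.9 kcal/mol and then -2.8 kcal/mol: a move of 0.1 kcal/mol.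

Over 268 counted pairs, made of 330 reactions of this class, the same change of level moves a barrier by 0.7 kcal/mol in the median and a pair's gap by 0.2 kcal/mol, sizes without sign; eight of ten gaps move by 0.5 kcal/mol or less; among the 170 pairs with a called gap at M06-2X/def2-TZVP the order is the same at ωB97M-V/def2-TZVP for 159, the other way round for none and too close to call for 11; this pair is among those counted.

If a further pair of this class is in question, what the gap is at M06-2X/def2-TZVP serves as the estimate at ωB97M-V/def2-TZVP, and eight of ten stay within 0.5 kcal/mol of that; a single barrier is another matter: its median move, 0.7 kcal/mol, is at least twice the gap's, 0.2 kcal/mol; these numbers are on the change of level alone, not on how true either level is.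

This pair's own move of the gap, 0.1 kcal/mol, lies within the 0.5 kcal/mol that covers eight cases of ten; the pair's order holds: the allyl member has the lower barrier at M06-2X/def2-TZVP and at ωB97M-V/def2-TZVP.

How often such an estimate holds was counted on some computed cases of the class; for further cases it may hold less often.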